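`C1CC[C@H](N1C([C@H](C1CCCCC1)NC([C@@H](NC)C)=O)=O)c1[n:5][c:8]2[c:3]([cH:4]ccc2s1)-[c:1]1[cH:6]ccc[c:2]1Cl`
`[Cl:12][c:16]1[c:9](-[c:10]2[c:13]3n(ncnc3[NH2:11])c([C@@H]3O[C@@H]([C@@H](O)[C@H]3O)CO)[cH:14]2)[cH:15]ccc1`

The moving part in both molecules is one single bond joining two aromatic ring systems: C3-C1 in case A, `C1CC[C@H](N1C([C@H](C1CCCCC1)NC([C@@H](NC)C)=O)=O)c1[n:5][c:8]2[c:3]([cH:4]ccc2s1)-[c:1]1[cH:6]ccc[c:2]1Cl`, and C9-C10 in case B, `[Cl:12][c:16]1[c:9](-[c:10]2[c:13]3n(ncnc3[NH2:11])c([C@@H]3O[C@@H]([C@@H](O)[C@H]3O)CO)[cH:14]2)[cH:15]ccc1`. Each shows a biaryl-type turn through the plane. The drawings share their partners at that bond: a benzene ring carrying one chlorine meets a fused pair of rings, and the bond leaves that pair from a carbon attached to a ring-fusion carbon. They part at the fused system. In case A it is a benzothiazole, with the bond on the six-membered ring and the thiazole nitrogen N5 attached to the fusion carbon C8. In case B it is a pyrrolotriazine, with the bond on the five-membered ring, and the carbon attached to C13 in the six-membered ring carries an amino group. Away from the bond, case A holds a pyrrolidine on the thiazole carbon between sulfur and N5, with an amide chain bearing a cyclohexyl ring beyond it, while case B holds a sugar ring with hydroxyl groups on its five-membered ring.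

OrbMol v2 (a neural network potential) supplied energies and geometries. The account below takes the two molecules in turn, reading each from its axis outward.

Of the four atoms beside the axis of case A, C8 belongs to a fused ring, C4 bears a hydrogen, C2 bears a chlorine and C6 bears a hydrogen. Going through the plane brings C8 of case A past C6 and C4 past C2. N5 lies in the thiazole ring, and H6 sits on the benzene ring, on the flank away from the chlorine. Where C8 of case A passes C6, the nearest approach is N5···H6 at 1.98 Å. The angle between the two ring planes of case A reads 0° in the transition structure, against about 60° at the start and about 60° at the end. Counting starts at the starting minimum, with gas-phase electronic energy. Turning through the plane takes a climb of 11.2 kcal/mol to the saddle point for case A. Each barrier comes from one starting conformer only. The end of case A lies at 0.5 kcal/mol against the start, which counts as level. The potential was built to copy ωB97M-V in def2-TZVPD.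

Case B brings a five-membered ring to the axis. Next to the axis of case B, C16 bears a chlorine, C15 bears a hydrogen, C13 belongs to a fused ring and C14 bears a hydrogen. At the transition state C16 of case B faces C14 and C15 faces C13. Cl12 sits on the benzene ring, and H14 sits on the five-membered ring, at the carbon beside the one bearing the sugar. On the edge where C16 of case B faces C14, the closest contact at the saddle point is Cl12···H14 at 2.42 Å. H11 belongs to the amino group, and H15 to the benzene ring. Where C15 of case B passes C13, the nearest approach is H15···H11 at 1.77 Å. The twist of one ring against the other of case B reads 19° at the saddle point, against about 65° at the start and about 70° at the end. At the saddle point the torsion angle C16-C9-C10-C13 of case B comes to 157°. At the start C9-C10 of case B is 1.48 Å, at the saddle point 1.49 Å, at the end 1.48 Å. At the start the angle C9-C10-C14 of case B is 127°, at the transition state 124°, at the end 127°. The energy profile of this turn has a saddle point 17.5 kcal/mol above the start for case B. End minus start of case B comes to 0.1 kcal/mol, and the two count as level. Each molecule has one located saddle point here, and more may exist.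

Read side by side, the two saddle points belong to one kind of motion. From case A to case B the barrier goes up by 6.3 kcal/mol. Beside the axis the two drawings differ in the ring that carries the bond and in the amino group, and away from it they differ in the sugar ring and the amide chain. These are different molecules, so a gap in barrier need not come from the axis alone.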